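What has to be made and broken in `CCC[C@H:3]1[CH2:11][C@H:4]2[CH:5]=[CH:6][C@@H:9]1[CH:10]=[CH:1]2>>CCC[CH:3]=[CH2:11].[cH:4]1[cH:5][cH:6][cH:9][cH:10][cH:1]1`? The two bonds that break are C4-C11 and C9-C3. All other changes lie along atoms that are already bonded to each other. The step drawn here, read from left to right, is a retro-Diels-Alder loss of an alkene from a bicyclooctadiene to an arene.

What is the reactant? It is one neutral molecule with eight ring carbons, and C4 and C9 are its two bridgehead atoms. Three bridges join them: one through C5 and C6 with the double bond C5-C6, one through C1 and C10 with the double bond C10-C1, and a saturated one through C11 and C3.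

What sits at the reacting atoms? C4, C9, C5, C6, C1 and C10 each bear one hydrogen. C11 is a methylene carbon. C3 bears one hydrogen and a propyl group, the one substituent in the molecule. C3, C4 and C9 are the three stereocentres as drawn.

Where do the breaking bonds lie? C4-C11 joins a bridgehead to the methylene carbon, and C9-C3 joins the other bridgehead to the carbon with the propyl group. Both end on the saturated bridge, and C3-C11 is the bond that stays between them.

What comes out? Two neutral molecules do, `[CH2:11]=[CH:3]CCC` and `[cH:4]1[cH:5][cH:6][cH:9][cH:10][cH:1]1`. C3-C11 rises to a double bond, with C11 now a terminal methylene end and C3 keeping its hydrogen and its propyl group. The six atoms C4, C5, C6, C9, C10 and C1 now make up a benzene ring: C4-C5, C4-C1, C6-C9 and C9-C10 gain double-bond character, and C5-C6 and C10-C1 become bonds of that ring.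

The geometries come from B3LYP-D3(BJ)/def2-SVP; the barriers, electronic energies in the gas phase, count from the reactant at its lowest located minimum. 29.0 kcal/mol at B3LYP/def2-SVP, 28.2 kcal/mol at B3LYP-D3(BJ)/def2-SVP: this step's barrier moves by -0.8 kcal/mol between the two. Of its class 112 steps are computed alike: for them that move has a median of -1.1 kcal/mol, and eight of ten lie between -1.5 kcal/mol and -0.8 kcal/mol: this step lies at the upper edge of that span. A next step of this class computed alike: its barrier at B3LYP/def2-SVP plus the class's median, give or take 0.4 kcal/mol, is what to expect at B3LYP-D3(BJ)/def2-SVP: it held in eight of ten or more of these steps. On this step itself 29.0 kcal/mol with the median added gives 27.9 kcal/mol, 0.3 kcal/mol from the 28.2 kcal/mol at B3LYP-D3(BJ)/def2-SVP: within that allowance; without the median added the miss is 0.8 kcal/mol; this step is itself among the 112 steps counted.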